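We begin with the rings: a benzimidazole, that is a benzene ring fused to a five-membered ring with two nitrogens, and a saturated seven-membered ring hanging from one of those nitrogens by a single bond. The carbon between the two nitrogens carries an amide that leads out to a second benzene ring bearing a trifluoromethyl group, and a methyl group sits on the fused benzene ring.

`n1([C@@H]2C[CH2:6][N:3]([C:7]([CH:4]=[CH2:5])=[O:2])[CH2:1]CC2)c(nc2cc(C)ccc21)NC(=O)c1cccc(C(F)(F)F)c1`

In the seven-membered ring, N3 stands between C1 and C6, and it carries an acryloyl group through C7, with O2 on C7 and the vinyl carbons C4 and C5 beyond. We watch the bond C7-N3. The step is a rotation about the carbon-nitrogen bond of a tertiary amide. The rest of the molecule rides along while C7 turns against N3, and we keep our eyes on C1 and C6. OrbMol v2 (a neural network potential) provided the energies and coordinates.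

A forecaster took up this step with the drawing, the kind of step and a note on the starting form in hand, and no number. It reasoned that C7-N3 held partial double-bond character, because the lone pair on N3 spread into the carbonyl, and that losing this overlap in the turn accounted for almost all of the barrier. At the transition state it pictured N3 going pyramidal, with the axis stretching toward a nearly single bond to an amine nitrogen. It judged that the height came down for several reasons: the isolated molecule gave its polar ground state no stabilisation, the vinyl group competed a little for the carbonyl, and that same group crowded whichever ring methylene lay on its side. It added that the vinyl group stayed conjugated with the carbonyl after the turn, which gave the saddle some comfort. The flexible ring, it thought, relieved strain easily, the distant benzimidazole played no direct part, and C1 and C6 were alike enough to leave the end state level with the start. It settled on a barrier a little below that of a simple dialkyl acetamide.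

Now we put the calculation beside that story. Gas-phase electronic energy is meant, counted from the first minimum, where nothing else is named. It gives a saddle point 18.5 kcal/mol above the start in electronic energy and a barrier of 18.1 kcal/mol in free energy (298 K, one atmosphere, low modes after Grimme). The path was followed from a single starting conformer. On the barrier in electronic energy the forecaster offered 15.0 kcal/mol, which is 3.5 kcal/mol too low.

How do the two ends compare? End minus start comes to 0.4 kcal/mol in electronic energy, and the two count as level. The free energy of the step at 298 K comes to 0.0 kcal/mol.

Which ring carbon keeps O2 company through the turn? C1 and C6 trade places: C1 is on the side of O2 at the outset, C6 at the finish. At the outset the torsion angle O2-C7-N3-C1 is about 0°, at the top 76°, at the finish about 170°. The dihedral angle O2-C7-N3-C6 passes from about -165° at the outset to -67° at the top and to about -5° at the finish. At the top C1 and C6 straddle the carbonyl plane and lean toward O2. Just one of the two ways over the top was calculated.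

Now we look along the axis itself. C7-N3 measures 1.43 Å at the top, against 1.37 Å at the outset and 1.36 Å at the finish. On the axis at the transition state the forecaster named 1.45 Å, which is 0.02 Å too long.

What does N3 do meanwhile? The angle sum at N3 moves from 358° through about 350° at the top to 359°.

We also check the acryloyl end on the board. At the outset C7-O2 is 1.22 Å, at the top 1.21 Å, at the finish 1.22 Å. C7-C4 is 1.49 Å at the top, against 1.50 Å at the outset and 1.50 Å at the finish. The departure from flat about C4-C7 runs from about 10° through about 0° at the top to about 20°.

Last, we note where these energies stand. OrbMol v2 imitates ωB97M-V/def2-TZVPD.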